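The drawing `COc1ccc([C:2]#[N+:4][N-:3][C:6](OC)=[O:1])cc1>>COc1ccc(-[c:2]2[o:1][c:6](OC)[n:3][n:4]2)cc1` puts a para-methoxyphenyl group on C2 and a methoxy group on C6, the carbonyl carbon, and these two carbons are the ends of a chain of atoms running C2, N4, N3, C6, with O1 doubly bonded to C6. As drawn, from left to right, this step is a ring closure of an N-acyl nitrile imine to a 1,3,4-oxadiazole. The ring closes through the carbonyl oxygen of the alkoxycarbonyl group on nitrogen, not through that group's alkoxy oxygen. On the left stands one molecule with two formal charges, a positive one on N4 and a negative one on N3; C2-N4 is drawn triple, N3-C6 single and C6-O1 double. On the right stands one molecule with no formal charges, whose new five-membered ring holds two carbons, two nitrogens and one oxygen. In the product, N3 and N4 carry no hydrogen and no substituent. The one new bond is C2-O1, which closes the ring and joins the carbonyl oxygen to the carbon bearing the aryl group. Nothing is severed as drawn: each of the other changes lies in the order of a bond already present. C6-O1 drops to a single bond, and O1 ends as the ring oxygen. N3-C6 rises to a double bond. C2-N4, triple on the left, is a double bond on the right. A single level serves throughout, B3LYP-D3(BJ)/def2-SVP in the gas phase, for geometries and harmonic frequencies too; both reaction energies are taken between the reactant and the product, each at its lowest located minimum, the reactant side's energy being taken off the product side's; the class is one in which one molecule becomes another; 298.15 K, every species an ideal gas at 1 atm. This step's reaction energy is -21.7 kcal/mol in electronic energy and -17.9 kcal/mol in free energy: a correction of +3.8 kcal/mol. This correction is made of +0.7 kcal/mol in zero-point energy and thermal enthalpy and +3.1 kcal/mol in the entropy term. Across all classes, over 14,077 computed steps in which one molecule becomes another (none larger than 26 non-hydrogen atoms), the correction has a median of 0.0 kcal/mol, and four in five lie between -1.7 kcal/mol and +2.8 kcal/mol; so a step of no known class is estimated by its electronic reaction energy unchanged, with 2.8 kcal/mol as the margin. In this class by itself 134 steps are counted: a median correction of +3.7 kcal/mol, with four in five from +3.3 kcal/mol to +4.4 kcal/mol; this step's own correction lies inside that range. With the class known, add 3.7 kcal/mol to a further step's electronic reaction energy to get the one in free energy, with a margin of 0.7 kcal/mol, that range's farthest reach from its median; such a margin covers the correction alone and says nothing of how accurate either reaction energy is. On this step the coarser rule adds nothing: -21.7 kcal/mol against -17.9 kcal/mol computed, 3.8 kcal/mol apart, outside the coarser rule's margin of 2.8 kcal/mol. With the class known, -21.7 kcal/mol plus 3.7 kcal/mol comes to -18.0 kcal/mol, which leaves 0.1 kcal/mol to the computed -17.9 kcal/mol, inside the class's margin of 0.7 kcal/mol; on this step the class's rule is the closer of the two. B3LYP-D3(BJ)/def2-SVP puts this step's electronic reaction energy too high: on the same geometries ωB97M-V/def2-TZVP gives -30.2 kcal/mol.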